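`CC/[CH:8]=[CH:3]/[CH+][C:7](c1ccccc1)=[CH2:9]`

Bonds that change, by label: C9-C8, C9-C7 and C3-C8, all three in the reaction as drawn, `CC/[CH:8]=[CH:3]/[CH+][C:7](c1ccccc1)=[CH2:9]>>CC[C@H:8]1[CH2:9][C+:7](c2ccccc2)C=[CH:3]1`. As drawn, from left to right, this step is a 4 pi electrocyclic ring closure of a pentadienyl cation.

Reading the left side from the ethyl end, the reactant is an open-chain cation with a five-carbon backbone: C8, C3, an unlabelled CH carbon, C7, C9. C8 carries the ethyl group and one hydrogen and is double-bonded to C3. C3 carries one hydrogen and is joined to the unlabelled carbon, which holds the formal positive charge. That carbon is joined to C7. C7 carries the phenyl group and is double-bonded to C9, a methylene end with two hydrogens. The two ends of the backbone are therefore C8 and C9, one with the ethyl group, the other a methylene. Worth writing down: the phenyl group stands on an inner backbone atom, next to the charged carbon as drawn, and the ethyl group stands on a chain end.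

The one new bond is C9-C8, joining those two ends. C9-C7 drops to a single bond, and C3-C8 drops to a single bond. Nothing breaks outright in this step: every backbone atom stays attached to its neighbours. The product, `CC[C@H:8]1[CH2:9][C+:7](c2ccccc2)C=[CH:3]1`, is a five-membered carbocycle closed by C9-C8, with C8 a new stereocentre carrying ethyl and hydrogen, C9 a ring methylene, the formal positive charge and the phenyl group on C7, and the one ring double bond between C3 and the unlabelled carbon.

Both barriers are electronic energies in the gas phase, counted from the reactant at its lowest located minimum, on geometries from B3LYP-D3(BJ)/def2-SVP. The barrier of this step: 8.6 kcal/mol at M06-2X/def2-TZVP; 7.6 kcal/mol at ωB97M-V/def2-TZVP; the move, -1.0 kcal/mol. Its class, 87 steps computed alike, has a median of -1.2 kcal/mol for that change, with eight of ten from -1.7 kcal/mol to -0.7 kcal/mol: this step lies inside that span. The barrier at M06-2X/def2-TZVP with the class's median added came within 0.5 kcal/mol of the barrier at ωB97M-V/def2-TZVP in eight of ten or more of these steps: allow for as much on a next step of the class. This step's own sum, 7.4 kcal/mol, misses its barrier at ωB97M-V/def2-TZVP by 0.2 kcal/mol: within the allowance; without the median added the miss is 1.0 kcal/mol; this step is itself among the 87 steps counted.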